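Student: When people quote "the barrier" for a step like this one, which number do they mean?

Tutor: Let us begin with the drawing, and then take the numbers one at a time: `CS[C:5](=[S:6])[O:9][c:4]1ccc(C2OCCO2)cc1>>CS[C:5]([S:6][c:4]1ccc(C2OCCO2)cc1)=[O:9]`. On the left, C5 carries three things: a sulfur with a methyl group on it, a double bond to S6, and a single bond to O9. O9 in turn holds the aryl ring through the ring carbon C4. The aryl ring has one further substituent, in the para position. That substituent is a five-membered ring containing two oxygen atoms, and it plays no part in the bond changes as drawn. On the right, the aryl ring sits on S6. C4-S6 forms and C4-O9 breaks in the same step, while O9-C5 rises to a double bond and C5-S6 drops to a single bond.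

The step drawn here, read from left to right, is a 1,3 shift of an aryl group from oxygen to sulfur in O-aryl thiono compounds.

Now the open questions. How high is the pass between these two structures? Which kind of energy is being quoted? Does the number move when the treatment of the vibrations or the standard state changes? And where does the step end?

To start with, the level is ωB97M-V/def2-TZVP//B3LYP-D3(BJ)/def2-SVP in the gas phase, the energies are given in electronic energy and a barrier is counted from the reactant at its lowest located minimum, unless something else is named. On that footing the saddle point stands at a 42.0 kcal/mol barrier in electronic energy above the reactant at its lowest located minimum at ωB97M-V/def2-TZVP//B3LYP-D3(BJ)/def2-SVP in the gas phase.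

Now we walk through the kinds of energy, one at a time. Zero-point energy comes in next, and the saddle point stands at a 40.3 kcal/mol barrier in electronic energy with zero-point energy above the reactant at its lowest located minimum at ωB97M-V/def2-TZVP//B3LYP-D3(BJ)/def2-SVP in the gas phase. Enthalpy is the next kind, with a 40.3 kcal/mol barrier in enthalpy above the reactant at its lowest located minimum at ωB97M-V/def2-TZVP//B3LYP-D3(BJ)/def2-SVP in the gas phase. Free energy brings us to a 40.8 kcal/mol barrier in free energy (harmonic, 1 atm) above the reactant at its lowest located minimum at ωB97M-V/def2-TZVP//B3LYP-D3(BJ)/def2-SVP in the gas phase. Quoted as a shift for the method behind the geometries, at B3LYP-D3(BJ)/def2-SVP in the gas phase, free energy (harmonic, 1 atm) in place of electronic energy lowers the barrier, counted from the reactant at its lowest located minimum, by 1.2 kcal/mol.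

What about the soft vibrations? The treatment of low modes after Grimme gives each vibration an entropy between that of a harmonic oscillator and that of a free rotor, the softer the vibration the closer to the rotor, and it leaves zero-point energy and enthalpy harmonic. With that treatment the calculation places the saddle point at a 40.4 kcal/mol barrier in free energy (low modes after Grimme, 1 atm) above the reactant at its lowest located minimum at ωB97M-V/def2-TZVP//B3LYP-D3(BJ)/def2-SVP in the gas phase.

The standard state is the last thing to vary. For the low-mode treatment, the other standard state has a 40.4 kcal/mol barrier in free energy (low modes after Grimme, 1 M) above the reactant at its lowest located minimum at ωB97M-V/def2-TZVP//B3LYP-D3(BJ)/def2-SVP in the gas phase. For the harmonic treatment, it has a 40.8 kcal/mol barrier in free energy (harmonic, 1 M) above the reactant at its lowest located minimum at ωB97M-V/def2-TZVP//B3LYP-D3(BJ)/def2-SVP in the gas phase.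

That leaves the far side of the pass, the structure with the aryl ring on sulfur. Where does the step lead?

The step shows a -14.3 kcal/mol reaction energy in electronic energy between the minima at the two ends of the path at ωB97M-V/def2-TZVP//B3LYP-D3(BJ)/def2-SVP in the gas phase.

It also shows a -13.0 kcal/mol reaction energy in electronic energy between the minima at the two ends of the path at B3LYP-D3(BJ)/def2-SVP in the gas phase.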